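A: Take the bonds. In `O1c2c(C(C[C@@]1(CCC)O)=O)c(Cc1cc([c:7]c(o1)OC[CH:5]=[CH2:2])=O)ccc2>>O1C[CH:5][CH2:2][c:7]2c(cc(oc21)Cc1c2c(O[C@](O)(CC2=O)CCC)ccc1)=O`, C2-C7 forms and C2-C5 becomes a single bond; nothing is drawn as broken.

B: What sits on those atoms?

A: C7 is the ring carbon with the open valence. One neighbour is the ring carbonyl carbon, the other is the ring carbon that bears the allyl ether oxygen. From that oxygen a methylene leads to C5, the inner alkene carbon, and C2 is the terminal methylene. The fused bicycle with the propyl and hydroxyl groups hangs from the far side of the ring through a methylene link and holds no labelled atom.

B: And in the product?

A: C7 is bonded to C2, a new ring closes through the ether oxygen, and the open valence sits on C5. The drawing shows a closure of a six-membered ring by an aryl radical on an allyl group.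

B: How far apart are C2 and C7 at the saddle point, and what does C2-C5 look like there?

A: The transition state shows C2-C7 of length 2.38 Å in the transition structure, next to a C2-C5 distance of 1.34 Å in the transition state.

B: And C2-C5 on either side of it?

A: The two sides show C2-C5 measuring 1.32 Å at the reactant end and a C2-C5 distance of 1.48 Å at the product end of the path. The product also has C2-C7 of length 1.50 Å at the path's product end.

B: How large is the barrier, then?

A: For the energies, the measure is gas-phase free energy (low modes after Grimme, 298 K, 1 atm), from the starting minimum. The origin of the energies and structures is the neural network potential OrbMol v2. The computation finds a 4.6 kcal/mol barrier. The path was followed from one initial conformer.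

B: Where does the step come out?

A: The two sides differ by a -42.1 kcal/mol reaction energy, from start to end of the path. The potential approximates ωB97M-V with def2-TZVPD.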